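Problem. An acetyl group changes its place in `C=[C:7](/[N:3]=[C:8](\C)O)[C:2](C)=O>>C=[C:7]=[N:3][C:8](C)(O)[C:2](C)=O`. How high is the barrier above the reactant, and where between reactant and product does the transition state lie?

The saddle point and the energies are the RGD1 data set's: electronic energies at B3LYP-D3/TZVP in the gas phase, each side as the set optimised it. The set assigned the saddle point to this reaction with a trained classifier and reports no path followed from it at a DFT level. Bond orders (Wiberg, IAO basis) and IAO charges are ours, at B3LYP-D3(BJ)/def2-SVP on the set's geometries.

Solution. Read the structures side by side. In the reactant the acetyl carbon C2 is bonded to C7, which also carries a terminal methylene group and N3. N3 is double-bonded to C8, which bears a methyl and a hydroxy group. In the product C2 sits on C8, N3-C8 has dropped to a single bond, and C7 is double-bonded to both its neighbours. So C2-C7 breaks and C8-C2 forms. The reacting atoms C2, C7, N3 and C8 make a ring of four at the saddle point.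

The forecaster reasoned that the migrating carbon must keep partial bonding to both carbons at once while giving up a strong bond. It thought that the carbonyl group could take up electron density and ease the shift. The forecaster expected the breaking bond to be well stretched, and it expected the forming bond to be longer because bonding to C8 would be only partly developed.

The geometry comes next: the calculation gives 2.05 Å for C8-C2 and 2.05 Å for C2-C7 at the transition state. On the breaking bond: the forecast of 2.10 Å for C2-C7 was 0.05 Å too long, which counts as a hit. On the forming bond: the forecast of 2.25 Å for C8-C2 was 0.20 Å too long.

The bond orders say how far the change has come: the two forming and breaking bonds have made 52% of their change in bond order on average, and the transition state is central.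

For the climb the calculation gives an 84.0 kcal/mol barrier above the reactant. On that height: the blind forecast of 38.0 kcal/mol for the barrier was 46.0 kcal/mol too low. The two sides are set apart by a reaction energy of 12.7 kcal/mol. The back reaction has a reverse barrier of 71.3 kcal/mol above the product.

In short: a barrier of 84.0 kcal/mol above the reactant at B3LYP-D3/TZVP; a central transition state.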